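`[H]/N=[C:1](\C)[C@H:2](O)[CH:6]=[O:8]>>[H]/N=[C:1](\C)[O:8]/[CH:6]=[CH:2]/O` is the first reaction. `O[C@:3]12C[C@H]1[O:11][CH2:10]2>>O[C@@H:3]1C[C@H]1[O+:11]=[CH-:10]` is the second reaction. Read from left to right, each drawing shows what goes in, then what comes out, with labels on the atoms whose bonds change.

The first reaction begins with an open chain of four carbons. At one end sits a methyl group, and next to it stands the carbon of an imine whose nitrogen bears a hydrogen. That imine carbon is C1. It is joined to C2, a stereocentre that carries a hydroxyl group and a hydrogen. C2 is joined in turn to C6, the carbon of an aldehyde, and O8 is the aldehyde oxygen. Hydrogens sit on the nitrogen, the methyl carbon, C2, the hydroxyl oxygen and C6.

Now the changes. The imine group leaves carbon and lands on oxygen: C2-C1 breaks and C1-O8 forms. In the same step C2-C6 rises to a double bond and C6-O8 drops to a single bond. The reacting atoms C1, C2, C6 and O8 form a ring of four atoms at the transition state. Every hydrogen stays on the atom that held it at the start. The imine comes through intact, methyl group and nitrogen included, and the hydroxyl group stays on C2. At the end the aldehyde is gone and C2 is a doubly bound carbon. The chain now holds a carbon-carbon double bond with an oxygen on each end, and C1 is tied to that double bond through O8.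

All barriers here stand at ωB97M-V/def2-TZVP on geometries from B3LYP-D3(BJ)/def2-SVP in the gas phase; each barrier is counted from the minimum at the reactant end of the path. Zero-point and thermal terms come from a frequency calculation at B3LYP-D3(BJ)/def2-SVP, at 298.15 K. The barrier of the first reaction, kind by kind, in kcal/mol: 80.7 (electronic energy), 78.9 (with zero-point energy), 78.8 (enthalpy), 79.4 (free energy, harmonic, 1 atm), 79.2 (free energy, low modes after Grimme, 1 M).

The second reaction begins with two fused rings. A three-membered ring of carbons shares a bond with a four-membered ring that holds O11. C3 stands at one end of the shared bond and carries a hydroxyl group. The other end is a ring carbon that bears a hydrogen and is bonded to O11. The third carbon of the three-membered ring is a methylene group. C10 is a second methylene group, linking O11 back to C3, and H10 is one of its hydrogens. Hydrogens sit on the hydroxyl oxygen, on both methylene carbons and on the ring carbon next to O11, while C3 bears none.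

C3-C10 breaks and the four-membered ring opens. H10 passes from carbon to carbon: C10-H10 breaks and C3-H10 forms. O11-C10 rises to a double bond. Of the four named atoms, three form a ring at the transition state, and a bond that changes lies outside that ring. The three-membered ring comes through untouched, with the hydroxyl group still on C3. The start has no formal charges; the end has a positive one on O11 and a negative one on C10. What appears at the end is a hydrogen on C3 and, on the neighbouring ring carbon, O11 double-bonded to C10, which keeps one hydrogen.

The second reaction's barrier in kcal/mol: electronic energy 84.7; with zero-point energy 80.6; enthalpy 80.7; free energy (harmonic, 1 atm) 80.5; free energy (low modes after Grimme, 1 M) 80.5. Moving the standard state from 1 atm to 1 M leaves both free-energy barriers as they are: in each reaction one species goes in and one saddle point comes out. What is left of the last step once the standard state is set aside, -0.2 in the first reaction and 0.0 kcal/mol in the second, is the low modes' treatment after Grimme.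

Both drawings hold four carbons and two oxygens, and in each a hydroxyl group stays where it is from start to end. Nitrogen appears in the first reaction alone. The first reaction starts from an open chain and ends with an open chain; the second reaction starts from two rings and ends with one. In the first reaction a carbon-carbon bond breaks and a carbon-oxygen bond forms. In the second reaction two bonds break and one forms, and the bond that forms is a bond to hydrogen. The carbon-oxygen bond that changes order goes from double to single in the first reaction and from single to double in the second reaction. Formal charges appear in the product of the second reaction alone.

Drawing beside drawing, in the second reaction a hydrogen is among the atoms whose bonds form or break, in the first reaction none is; both start from one molecule and end as one; the two are paired because their electronic barriers lie within 5.0 kcal/mol, their heavy atoms within three, they share no molecule and are not of one class. The second reaction's barrier is the higher in both: by 4.0 kcal/mol in electronic energy and by 1.3 kcal/mol in free energy (low modes after Grimme, 1 M), a gap narrower by 2.7 kcal/mol. Zero-point energy gives +2.3, the step to enthalpy -0.2, the step to free energy +0.8 and the last step -0.2 kcal/mol to the first reaction's barrier less the second's; a plus raises the first reaction's barrier against the second's. No other step moves the gap as far as zero-point energy does; in 74 of every 100 pairs of this kind (a hydrogen at the changing bonds in one reaction alone; both from one molecule to one) chosen as this one is, computed alike, in which one step leads at all, the same step leads. Adding zero-point energy moves the second reaction's barrier by -4.1 and the first reaction's by -1.8 kcal/mol: the second reaction's step is the lower.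

In the second reaction C10-H10 breaks at the methylene carbon of the four-membered ring, right next to O11. Before anything changes the first reaction has seven bonds to hydrogen as drawn, the second six. The first reaction has seven modes above 2,500 cm-1 in the reactant and seven at the saddle point; the second has six and five; in both the first count equals the number of bonds to hydrogen atoms; the second reaction has one such mode fewer at its saddle point and one bond to hydrogen that breaks, C10-H10; the first reaction has none fewer and none that breaks. Of the two zero-point steps the modes above 2,500 cm-1 give +0.8 in the first reaction and -4.7 kcal/mol in the second, the lower in the second reaction; all other modes together give -2.6 in the first and +0.6 kcal/mol in the second. As in 79 of 100 pairs of this kind, the reaction with a hydrogen among the atoms whose bonds form or break has the lower zero-point step; this share is counted over all pairs of the kind, and asks only which zero-point step is the lower. The modes above 2,500 cm-1 are the stretches of the bonds to hydrogen; in the second reaction the hydrogen whose bond breaks has no such stretch at the saddle point, and that stretch's zero-point energy comes off the barrier; all other modes together close again 3.2 kcal/mol of the gap of 5.5 kcal/mol that the modes above 2,500 cm-1 put between the two zero-point steps.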